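`c1[n:4][n:2][cH:10][cH:8][cH:14]1>>C1=[N:4][N-:2][CH2:10][C+:8]=[CH:14]1` is the first reaction and `OC[CH2:3][C@H:13]1C[O:7]1>>C1[O+:7]=[C-:13]1.OC[CH3:3]` is the second reaction. Do the two barriers keep their order and their distance from each other on the way from electronic energy to free energy?

The reactant of the first reaction, `[cH:8]1[cH:14]c[n:4][n:2][cH:10]1`, is pyridazine. Its ring has six members, four carbons and two nitrogens that stand side by side, and every carbon bears one hydrogen. N4 and N2 are the two nitrogens. C10 is the carbon bonded to N2, C8 is the carbon neighbour of C10 and bears H8, and C14 is the carbon on the other side of C8. One unlabelled carbon between C14 and N4 completes the ring. The change as drawn is the move of a hydrogen from one ring carbon to the ring carbon next to it: C8-H8 breaks and C10-H8 forms. No atom leaves the molecule, and the ring stays closed. In the product `[C+:8]1=[CH:14]C=[N:4][N-:2][CH2:10]1` C10 is a saturated carbon with two hydrogens, joined to N2 and to C8 by single bonds. C8 has no hydrogen left, carries a formal positive charge and is drawn with a double bond to C14. N2 carries a formal negative charge, and N4 is drawn with a double bond to the unlabelled carbon. What is new at the end is thus a methylene group in the ring and a pair of opposite formal charges, one on carbon and one on nitrogen.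

The reactant of the second reaction, `OC[CH2:3][C@H:13]1C[O:7]1`, is an epoxide with a side chain. Its ring has three members, one oxygen and two carbons, all joined by single bonds. The side chain has two carbons and ends in a hydroxyl group. C13 is the ring carbon that holds the chain; it is a stereocentre, bears H13 and is bonded to the ring oxygen O7, to the unlabelled ring methylene and to C3. C3 is the methylene group of the chain next to the ring, and the carbon beyond it bears the hydroxyl group. Three bonds are made or cut here: C3-C13 breaks, C13-H13 breaks and C3-H13 forms. H13 thereby passes from C13 to C3 while the link between these two carbons is given up, and the chain departs with the hydrogen. In the ring fragment C13-O7 rises to a double bond. The products are ethanol, `[CH3:3]CO`, in which C3 has become the methyl group, and the three-membered fragment `[C-:13]1=[O+:7]C1`, in which C13 has no hydrogen and a formal negative charge while O7 has a formal positive charge.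

Read off the drawings, the two reactions share several features. Each starts from one neutral molecule with a ring that contains heteroatoms. In each a hydrogen passes from one carbon to a carbon directly bonded to it, and in each the carbon that gives up the hydrogen ends with no hydrogen and with a formal charge. The differences are many. The rings differ in size, in their heteroatoms and in their drawn bonds, aromatic in one case and single in the other. The carbon that gives up its hydrogen is drawn positive in the first reaction and negative in the second reaction. The bond between the two carbons involved in the transfer remains in the first reaction and is cut in the second reaction. A hydroxyl group and a stereocentre are present only in the second reaction. Counting molecules and moving atoms, the second reaction's one reactant molecule ends as two molecules, the first reaction's stays one; in both a hydrogen is among the atoms whose bonds form or break.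

All barriers here stand at ωB97M-V/def2-TZVP on geometries from B3LYP-D3(BJ)/def2-SVP in the gas phase; each barrier is counted from the minimum at the reactant end of the path. Temperature 298.15 K; zero-point and thermal terms from the frequencies at B3LYP-D3(BJ)/def2-SVP. For the first reaction, in kcal/mol: 97.0 in electronic energy, 92.6 with zero-point energy, 92.7 as an enthalpy, 92.2 as a free energy (harmonic, 1 atm), 92.2 as a free energy (low modes after Grimme, 1 M). For the second reaction, in kcal/mol: 93.7 in electronic energy, 89.2 with zero-point energy, 89.6 as an enthalpy, 89.1 as a free energy (harmonic, 1 atm), 88.9 as a free energy (low modes after Grimme, 1 M).

What does zero-point energy do to each barrier? In the calculation, zero-point energy shifts the first reaction's barrier by -4.4 kcal/mol and the second's by -4.5 kcal/mol: the two steps are about the same. The next step to ask about leads from enthalpy to free energy: going from enthalpy to free energy (harmonic, 1 atm) moves the first reaction's barrier by -0.5 kcal/mol and the second's by -0.5 kcal/mol: about the same step in both. Where do the two zero-point steps stand among other computed reactions of their own kind? Among the 5,363 computed reactions in which one molecule stays one the zero-point step has a median of -2.2 kcal/mol and its first and last tenth at -3.9 kcal/mol and -0.9 kcal/mol: the first reaction's, -4.4 kcal/mol, lies below the first. Among the 1,588 computed reactions in which one molecule ends as more the zero-point step has a median of -4.2 kcal/mol and its first and last tenth at -6.1 kcal/mol and -2.3 kcal/mol: the second reaction's, -4.5 kcal/mol, lies between these two tenths. A move of the standard state from 1 atm to 1 M changes neither free-energy barrier: one species goes in and one saddle point comes out in each reaction. The opening question can now be taken up: counted as the first reaction's barrier less the second's, the gap is +3.3 kcal/mol in electronic energy and +3.3 kcal/mol in free energy (low modes after Grimme, 1 M): it has moved by less than 1.0 kcal/mol. This pair's two zero-point steps are about the same; in 73 of 100 pairs of this kind the zero-point step is the lower for the reaction whose molecule ends as more.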